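The case under discussion is drawn as `NS(=O)(=O)c1cc2c(s1)[C@@H]([OH:7])CCS2.Cn1cc[n+:4]([C:9](C)=O)c1.C[C:5](=O)[O-:6]>>C[C:9](=O)[O:7][C@H]1CCSc2cc(S(N)(=O)=O)sc21.C[C:5](=O)[OH:6].Cn1cc[n:4]c1`. The substrate `NS(=O)(=O)c1cc2c(s1)[C@@H]([OH:7])CCS2` is a thiophene fused to a six-membered ring that holds a ring sulfur, and the thiophene carries a sulfonamide group. The hydroxyl group, O7 with H7, stands on the ring carbon attached to the thiophene. The acetyl methylimidazolium `C[C:9](=O)[n+:4]1ccn(C)c1` bears its acetyl group on the ring nitrogen N4 through the carbonyl carbon C9, and it has a positive charge as drawn. The acetate `C[C:5](=O)[O-:6]` has its negative charge on O6. On the right of the drawing, C9 is bonded to O7 in the ester, the former H7 is bonded to O6 in acetic acid, and N4 is a neutral ring nitrogen of the methylimidazole. O7-C9 and H7-O6 form, while C9-N4 and O7-H7 break. The step is an acyl transfer from an acyl imidazolium ion to an alcohol, with a carboxylate taking the proton.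

The forecaster was shown the structures, the changing bonds, the method and what was asked, but no number. The forecaster reasoned that acetate would be a much stronger base than the alcohol in the gas phase. It expected a largely transferred proton at the transition state, with H7 closer to O6 than to O7. The forecaster pictured C9 as pyramidalizing at that point. It judged the amide-like bond to the cationic ring to be weak. C9-N4 should then be stretched beyond its normal length, short of full dissociation. The fused ring and the neighbouring ring sulfur should hinder the secondary alcohol somewhat. The electron-poor thiophene with its sulfonamide should reduce the alcohol's nucleophilicity slightly and should make its proton a little more acidic. Reorganizing the ion pair should also cost energy. The forecaster judged the acyl cation to be very electrophilic, and it reasoned that this would weigh against those costs in the barrier.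

The source of both geometries and energies is a neural network potential named OrbMol v2. The potential approximates ωB97M-V with def2-TZVPD. The electronic energies were corrected by a small network trained on related steps at the potential's target DFT level. Numbers mean gas-phase electronic energy, counted from the minimum on the reactant side; at the start of the path the molecules lie together as one complex.

On the question of height, the calculated step has a barrier of 15.6 kcal/mol. The blind forecast of 11.0 kcal/mol for the barrier proved 4.6 kcal/mol too low. The same step carries a -7.7 kcal/mol reaction energy, between the two end minima, where the products lie together as one complex. Just one starting conformer and arrangement of the partners was followed.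

Geometry comes next. The two bonds that break have C9-N4 of length 1.45 Å at the path's start and an O7-H7 distance of 1.00 Å at the path's start. Around the proton, the saddle point has an O7-H7 separation of 1.30 Å at the transition state beside H7-O6 of length 1.13 Å at the saddle. The forecast of 1.10 Å for H7-O6 ended up 0.03 Å too short. The two bonds that form have H7-O6 at 0.98 Å at the path's product end and an O7-C9 distance of 1.37 Å at the path's end.

A second measure of these bonds is available. The bond orders are of Wiberg's kind, by GFN2-xTB. The two bonds to the proton carry an O7-H7 bond order of 0.29 at the saddle point and an H7-O6 bond order of 0.54. Within the acetate, the computation shows a C5-O6 bond order of 1.24. The two bonds at C9 carry an O7-C9 bond order of 0.35 and a C9-N4 bond order of 0.82.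

Around C9, the optimised saddle point has an O7-C9 length of 1.95 Å at the saddle and a C9-N4 distance of 1.52 Å at the transition state. The forecast of 1.72 Å for C9-N4 turned out 0.20 Å too long. Zero-point energy is left out of the electronic energies, and a hydrogen moves in this step. The drawing leaves out a hydrogen bond from H7 to a carboxylate oxygen of the acetate (one bond from C5), present at the start. At the end of this path the imidazole has left the carbon; a shallow tetrahedral adduct on the way is not ruled out at the reference level.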